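The question: what does "the barrier" of the step `Fc1ccccc1/[CH:4]=[S+:3]/[O-:2].CS[CH:9]=[CH2:7]>>CS[C@H:9]1[C@H:4](c2ccccc2F)[S:3][O:2][CH2:7]1` mean, and which numbers can it stand for?

C4 carries a hydrogen and the ortho-fluorophenyl group and is doubly bonded to S3, which has the positive formal charge and holds O2 with the negative one. On the alkene, C9 carries the methylthio group and C7 is the methylene end. As drawn, from left to right, this step is a 1,3-dipolar cycloaddition of a sulfine (a thiocarbonyl oxide) to an alkene. Two new bonds form, C4-C9 and O2-C7. C4-S3 drops to a single bond, and C9-C7 drops to a single bond. The product is a ring of five atoms, with sulfur and oxygen as neighbours. The saddle point between the two ends is exo, and its reacting atoms form a ring of five.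

There is one saddle point, so what is its height? How high does it stand in bare electronic energy, where do the thermal terms place it, and how far do other levels move it on the same structures?

The level is ωB97M-V/def2-TZVP//B3LYP-D3(BJ)/def2-SVP in the gas phase and the energies are given in electronic energy, unless something else is named; a barrier is counted from the separated molecules. For the bare electronic energy the calculation finds a barrier in electronic energy above the separated molecules at ωB97M-V/def2-TZVP//B3LYP-D3(BJ)/def2-SVP in the gas phase that comes to 22.9 kcal/mol.

Now the motion of the nuclei enters, one term at a time. Zero-point energy is the vibrational energy that a molecule keeps even in its lowest state. With that term included, the step has a barrier in electronic energy with zero-point energy above the separated molecules at ωB97M-V/def2-TZVP//B3LYP-D3(BJ)/def2-SVP in the gas phase that comes to 24.4 kcal/mol. Enthalpy brings a barrier in enthalpy above the separated molecules at ωB97M-V/def2-TZVP//B3LYP-D3(BJ)/def2-SVP in the gas phase that comes to 23.9 kcal/mol. The harmonic free energy gives a barrier in free energy (harmonic, 1 atm) above the separated molecules at ωB97M-V/def2-TZVP//B3LYP-D3(BJ)/def2-SVP in the gas phase that comes to 36.9 kcal/mol. The treatment of the low modes then gives a barrier in free energy (low modes after Grimme, 1 atm) above the separated molecules at ωB97M-V/def2-TZVP//B3LYP-D3(BJ)/def2-SVP in the gas phase that comes to 38.1 kcal/mol. The standard state is the remaining choice. Taken at that other state, the harmonic treatment has a barrier in free energy (harmonic, 1 M) above the separated molecules at ωB97M-V/def2-TZVP//B3LYP-D3(BJ)/def2-SVP in the gas phase that comes to 35.0 kcal/mol, and the low-mode treatment has a barrier in free energy (low modes after Grimme, 1 M) above the separated molecules at ωB97M-V/def2-TZVP//B3LYP-D3(BJ)/def2-SVP in the gas phase that comes to 36.2 kcal/mol.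

What do other levels give on unchanged geometries? Keeping the structures of the saddle point and of the minima on both sides as B3LYP-D3(BJ)/def2-SVP gave them, the barrier in electronic energy above the separated molecules in the gas phase is 10.9 kcal/mol at B3LYP-D3(BJ)/def2-SVP, 11.7 kcal/mol at B3LYP-D3(BJ)/6-31G(d), 14.8 kcal/mol at M06-2X/6-31G(d), 23.1 kcal/mol at M06-2X/def2-TZVP and 22.9 kcal/mol at ωB97M-V/def2-TZVP.

How far does each move from the level that supplied the structures? In electronic energy in the gas phase, the change from B3LYP-D3(BJ)/def2-SVP to B3LYP-D3(BJ)/6-31G(d)//B3LYP-D3(BJ)/def2-SVP moves the barrier, counted from the separated molecules, by 0.8 kcal/mol, which counts as about the same. In electronic energy in the gas phase, the change from B3LYP-D3(BJ)/def2-SVP to M06-2X/6-31G(d)//B3LYP-D3(BJ)/def2-SVP raises the barrier, counted from the separated molecules, by 3.9 kcal/mol. In electronic energy in the gas phase, the change from B3LYP-D3(BJ)/def2-SVP to M06-2X/def2-TZVP//B3LYP-D3(BJ)/def2-SVP raises the barrier, counted from the separated molecules, by 12.2 kcal/mol.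

Where does the step lead? The path has a -27.2 kcal/mol reaction energy in electronic energy between the minima at the two ends of the path at B3LYP-D3(BJ)/def2-SVP in the gas phase. The step shows a -24.8 kcal/mol reaction energy in electronic energy between the minima at the two ends of the path at ωB97M-V/def2-TZVP//B3LYP-D3(BJ)/def2-SVP in the gas phase.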